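`c1cc([CH2:9][C:1][Cl:5])co1`

What does swapping the group on C9 from dimethoxymethyl to 3-furyl do to the hydrogen shift onto C1?

Let us begin with what both reactions share. Each has a carbon C1 bearing a chlorine and joined to C9, and C9 bears H9. You can see this in the 3-furyl member, `c1cc([CH2:9][C:1][Cl:5])co1>>c1cc(/[CH:9]=[CH:1]\[Cl:5])co1`, and in the dimethoxymethyl member, `COC(OC)[CH2:9][C:1]Cl>>COC(OC)/[CH:9]=[CH:1]\Cl`. Read each drawing from left to right, before any number comes in. H9 leaves C9 and ends on C1. The H9-C1 bond forms, the H9-C9 bond breaks, and C9-C1 rises to a double bond.

Now for the one difference. The 3-furyl group is a five-membered ring with one oxygen in it. The dimethoxymethyl group is a single carbon bearing two methoxy groups and a hydrogen. Either group is attached directly to C9, an atom that loses a bond to H9 in the step. The change therefore sits on a reacting atom and touches C1 only through C9.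

That leaves several questions open. How high is the barrier in each member? How far has each of the two bonds to H9 come at the transition state? Where does each step end?

Before we compare energies, one convention applies: unless the sentence names something else, read every energy as electronic energy at ωB97M-V/def2-TZVP on geometries from B3LYP-D3(BJ)/def2-SVP in the gas phase and every barrier as measured from the reactant at its lowest located minimum. Take the barrier now: from the dimethoxymethyl member to the 3-furyl member the barrier in electronic energy above the reactant at its lowest located minimum at ωB97M-V/def2-TZVP//B3LYP-D3(BJ)/def2-SVP in the gas phase goes down by 4.0 kcal/mol, from 11.5 kcal/mol to 7.5 kcal/mol.

Next we look inside each transition state, and for that we need one more convention: charges are IAO charges and bond orders are Wiberg bond orders in the IAO basis, at B3LYP-D3(BJ)/def2-SVP. The group stands on C9. The bond to ask about next is therefore H9-C9, the one that is breaking. How much of its change has it made? The share of its change in bond order that H9-C9 has made at the transition state of the 3-furyl member, 40%, is smaller than that at the transition state of the dimethoxymethyl member, 47%.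

Then we follow the hydrogen to its new partner. How far has H9-C1 come? The share of its change in bond order that H9-C1 has made at the transition state of the dimethoxymethyl member, 45%, is larger than that at the transition state of the 3-furyl member, 36%.

Where does each transition state stand on its own path? The transition state of the 3-furyl member is early, while the transition state of the dimethoxymethyl member is central.

What about the charges on the three atoms directly involved in the shift? The two members are about the same in the charge on H9, the charge on C9 and the charge on C1, all at the transition state.

Each step ends with the former H9 on C1 and a double bond drawn between C9 and C1. How do the two ends compare in energy? The reaction energy in electronic energy between the reactant and the product, each at its lowest located minimum at ωB97M-V/def2-TZVP//B3LYP-D3(BJ)/def2-SVP in the gas phase for the 3-furyl member, -61.1 kcal/mol, is lower than that for the dimethoxymethyl member, -57.4 kcal/mol.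

One further look at the barriers remains, on the geometries' own footing: the barrier in electronic energy above the reactant at its lowest located minimum at B3LYP-D3(BJ)/def2-SVP in the gas phase for the dimethoxymethyl member, 11.8 kcal/mol, is higher than that for the 3-furyl member, 6.6 kcal/mol.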